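`[CH3:7][OH:8].FC(F)[C:9](c1ccccn1)=[O:1]>>[CH2:7]=[O:8].FC(F)[C@@H:9](c1ccccn1)[OH:1]`

`[CH3:7][OH:8].COc1cccc([C:9](C(F)F)=[O:1])c1>>[CH2:7]=[O:8].COc1cccc([C@H:9](C(F)F)[OH:1])c1`

One class holds both reactions shown: taken from left to right as drawn, either one is an uncatalysed transfer of two hydrogens from an alcohol to a carbonyl group.

Both the 2-pyridyl member and the 3-methoxyphenyl member begin from the same alcohol, methanol, and both give the same carbonyl compound, formaldehyde. Beside methanol on each left-hand side stands a ketone: its carbonyl carbon C9 is double-bonded to O1 and carries a difluoromethyl group and an aromatic ring. Beside formaldehyde on each right-hand side stands a secondary alcohol, in which C9 keeps those two groups and also bears the former H7 and the hydroxyl oxygen O1, and is drawn as a stereocentre.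

The bond changes are identical in the two members. The right-hand side has H7-C9 and H8-O1, bonds absent from the left-hand side. H7-C7 and O8-H8 are gone from the right-hand side. C7-O8 rises to a double bond, and C9-O1 drops to a single bond.

The one group changed from member to member is the aromatic ring on C9: a 2-pyridyl group in the 2-pyridyl member and a 3-methoxyphenyl group in the 3-methoxyphenyl member. On both sides of each reaction this group is bonded directly to C9, an atom whose bonds change. In the 2-pyridyl group, the ring nitrogen is next to the ring carbon attached to C9. In the 3-methoxyphenyl group, the methoxy group stands further off, on the ring carbon meta to the one attached to C9.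

A reaction energy is, for both members, the difference between the separate, relaxed molecules of the two sides, left-hand side subtracted from right-hand side; structures are not part of the comparison: reactants and products are those optimised at B3LYP-D3(BJ)/def2-SVP for both levels; what is compared throughout is the electronic reaction energy in the gas phase; lower means more negative or less positive, and a lower member is named only where the two differ by more than 1.0 kcal/mol.

For the reaction energy at B3LYP-D3(BJ)/def2-SVP the calculation returns -1.5 kcal/mol for the 2-pyridyl member and 4.6 kcal/mol for the 3-methoxyphenyl member, so that the 2-pyridyl member lies 6.1 kcal/mol lower.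

The reaction energies at B3LYP-D3(BJ)/def2-TZVP are 0.5 kcal/mol (the 2-pyridyl member) and 6.0 kcal/mol (the 3-methoxyphenyl member); the difference comes to 5.5 kcal/mol, and the lower value belongs to the 2-pyridyl member.

The 3-methoxyphenyl member's reaction energy less the 2-pyridyl member's equals the energy of an exchange on paper, in which the 3-methoxyphenyl member's reaction runs forwards and the 2-pyridyl member's backwards.

As the level changes, the 2-pyridyl member's reaction energy shifts by +2.0 kcal/mol, the 3-methoxyphenyl member's by +1.4 kcal/mol: the difference goes from +6.1 kcal/mol to +5.5 kcal/mol, a change of 0.6 kcal/mol.

In this class, where 249 pairs of 225 reactions are counted, by size, reaction energies shift by 1.0 kcal/mol in the median and differences change by 0.4 kcal/mol; eight in ten differences change by no more than 0.8 kcal/mol; a lower member can be named at B3LYP-D3(BJ)/def2-SVP in 157 pairs: at B3LYP-D3(BJ)/def2-TZVP the same member is lower in 146, the other in none, and the call is too close in 11; this pair was itself counted.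

In the case of one more pair from this class, no correction is applied: the difference at B3LYP-D3(BJ)/def2-SVP is taken over at B3LYP-D3(BJ)/def2-TZVP, and eight times out of ten that misses by 0.8 kcal/mol or less; the ranking is kept in 146 of 157 ranked pairs; one reaction energy alone shifts by 1.0 kcal/mol in the median, at least double the 0.4 kcal/mol of a difference; what is measured is the change of level, not the error of either level.

This pair: a change of 0.6 kcal/mol in the difference, within the 0.8 kcal/mol that covers eight pairs in ten; at B3LYP-D3(BJ)/def2-SVP as at B3LYP-D3(BJ)/def2-TZVP, the lower reaction energy belongs to the 2-pyridyl member.

How often such an estimate holds was counted on some computed cases of the class; for further cases it may hold less often.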